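What the forecaster could see was the drawn reaction, `[H]/[N:7]=[C:4](\C)[C:6](=C)[C:1](C)=O>>C=[C:6]=[C:4](C)[NH:7][C:1](C)=O`, together with the list of bonds that change, the method and the medium; what it could not see was any number from the calculation. The drawing itself is quickly read. In the reactant `[H]/[N:7]=[C:4](\C)[C:6](=C)[C:1](C)=O` the acetyl carbon C1 is bonded to C6, which also bears a methylene group and the imine carbon C4. In the product `C=[C:6]=[C:4](C)[NH:7][C:1](C)=O` the same acetyl carbon sits on N7. C1-N7 forms and C1-C6 breaks. The atoms C1, C6, C4 and N7 make up a ring of four at the saddle point.

The forecaster reasoned that a shift of an acyl group over three atoms would demand a tight four-centred arrangement. It reasoned that the lone pair on nitrogen could attack the carbonyl carbon while the carbon-carbon bond departs, and that the carbonyl oxygen could take up charge. The forecaster expected this help to be partial, and it expected the small ring and the need to build a cumulated diene to keep the barrier up. For the geometry, both partial bonds were expected to be stretched and about equally developed. The forecaster thought that the carbon-carbon contact should be the longer of the two, since such bonds are intrinsically longer and since nitrogen should engage the carbonyl carbon readily. The forecaster judged that the amide gained and the allene created would roughly offset each other, and it concluded that the transition state should be central.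

Geometry comes before energy. The calculation gives 1.57 Å for C1-N7 and 1.98 Å for C1-C6 at the transition state. To read these distances as degrees of bonding a convention is needed: charges are IAO charges and bond orders are Wiberg bond orders in the IAO basis, at B3LYP-D3(BJ)/def2-SVP on the data set's geometries. On that footing the saddle point shows a bond order of 0.76 for C1-N7 at the transition state and a bond order of 0.46 for C1-C6. The two bonds of the ring that are kept show a bond order of 1.29 for C6-C4 and a bond order of 1.49 for C4-N7. On how far each has come: C1-N7 stands at 66% of its change in bond order, and C1-C6 stands at 55% of its change in bond order. As a single figure, on average the two forming and breaking bonds stand at 60% of their change in bond order. The charges at the migrating centre and its two partners are a charge of 0.40 e on C1, a charge of -0.17 e on C6 and a charge of -0.26 e on N7.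

For the energies a convention holds throughout: the level is B3LYP-D3/TZVP in the gas phase and the energies are given in electronic energy, unless something else is named; a barrier is counted from the reactant as the data set optimised it on its own. The energies are the RGD1 data set's own, at B3LYP-D3/TZVP; the set assigned the saddle point to this reaction with a trained classifier and reports no path followed from it at a DFT level; bond orders and charges are ours, at B3LYP-D3(BJ)/def2-SVP on the data set's geometries. What is and is not shown about the saddle point's assignment is contained in that statement. The calculation gives a barrier of 48.2 kcal/mol in electronic energy at B3LYP-D3/TZVP in the gas phase (above the reactant as the data set optimised it on its own). Between the two sides it gives a reaction energy of 4.2 kcal/mol in electronic energy at B3LYP-D3/TZVP in the gas phase (between the molecules of the two sides, each as the data set optimised it on its own). For the back reaction it gives a 44.0 kcal/mol reverse barrier in electronic energy at B3LYP-D3/TZVP in the gas phase (above the product as the data set optimised it on its own).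

The verdicts can now be taken item by item. On the height: the blind forecast of 36.0 kcal/mol for the barrier in electronic energy at B3LYP-D3/TZVP in the gas phase (above the reactant as the data set optimised it on its own) came out 12.2 kcal/mol too low. On the forming bond: the blind forecast of 1.95 Å for C1-N7 at the transition state came out 0.38 Å too long. On the breaking bond: the forecast of 2.05 Å for C1-C6 came out 0.07 Å too long, which counts as a hit. On the position of the saddle point: the blind forecast that the transition state would be central does not hold: this is a late transition state.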